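`C=CC[N+:6](=[CH2:5])[O-:1].COC(=O)[CH:4]=[CH2:2]`

Five atoms take part in the change: O1, N6 and C5 of the nitrone `C=CC[N+](=C)[O-]`, and C4 and C2 of the acrylate `C=CC(=O)OC`. At the saddle point these reacting atoms form a ring of five atoms, in the exo arrangement, with the ester carbonyl group s-trans to the C4-C2 double bond.

What must happen in that ring? Written out with labels, the step is `C=CC[N+:6](=[CH2:5])[O-:1].COC(=O)[CH:4]=[CH2:2]>>C=CC[N:6]1[CH2:5][C@@H:4](C(=O)OC)[CH2:2][O:1]1`. In the nitrone, O1 carries the negative formal charge, N6 the positive one, and C5 is a methylene end doubly bonded to N6. In the acrylate, C4 bears the ester group and C2 is the free methylene end. C5-C4 forms and O1-C2 forms. C5-N6 drops to a single bond, and C4-C2 drops to a single bond. The product `C=CC[N:6]1[CH2:5][C@@H:4](C(=O)OC)[CH2:2][O:1]1` is neutral at N6 and O1, the allyl group stays on N6, and the ester group stands on the ring carbon next to C5.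

How high is the saddle point above the two separate molecules? A convention comes before any energy: unless something else is named, an energy here is an electronic energy at B3LYP-D3(BJ)/def2-SVP in the gas phase, and a barrier is counted from the separated molecules. All structures, the saddle point and the minima on both sides of it, were optimised at that level, and every other level named below is a single point on them. At the geometry's own level the calculation finds a barrier of 3.2 kcal/mol in electronic energy above the separated molecules at B3LYP-D3(BJ)/def2-SVP in the gas phase. On the product side stands a reaction energy in electronic energy between the separate, relaxed molecules of the two sides at B3LYP-D3(BJ)/def2-SVP in the gas phase that comes to -30.0 kcal/mol.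

What does the same functional give with the other basis set? The result is a barrier of 7.8 kcal/mol in electronic energy above the separated molecules at B3LYP-D3(BJ)/def2-TZVP//B3LYP-D3(BJ)/def2-SVP in the gas phase. Set against the starting value, in electronic energy in the gas phase, the change from B3LYP-D3(BJ)/def2-SVP to B3LYP-D3(BJ)/def2-TZVP//B3LYP-D3(BJ)/def2-SVP raises the barrier, counted from the separated molecules, by 4.6 kcal/mol. For ring closure this level has a reaction energy in electronic energy between the separate, relaxed molecules of the two sides at B3LYP-D3(BJ)/def2-TZVP//B3LYP-D3(BJ)/def2-SVP in the gas phase that comes to -23.3 kcal/mol.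

What comes out with the next functional on the list of names? Its first single point yields a barrier of 3.6 kcal/mol in electronic energy above the separated molecules at M06-2X/6-31G(d)//B3LYP-D3(BJ)/def2-SVP in the gas phase. Here in electronic energy in the gas phase, the change from B3LYP-D3(BJ)/def2-SVP to M06-2X/6-31G(d)//B3LYP-D3(BJ)/def2-SVP moves the barrier, counted from the separated molecules, by 0.4 kcal/mol, which counts as about the same. The accompanying value for the whole step is a reaction energy in electronic energy between the separate, relaxed molecules of the two sides at M06-2X/6-31G(d)//B3LYP-D3(BJ)/def2-SVP in the gas phase that comes to -40.3 kcal/mol.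

And its second single point? There the two molecules meet a barrier of 8.0 kcal/mol in electronic energy above the separated molecules at M06-2X/def2-TZVP//B3LYP-D3(BJ)/def2-SVP in the gas phase. Against the geometry's own level, in electronic energy in the gas phase, the change from B3LYP-D3(BJ)/def2-SVP to M06-2X/def2-TZVP//B3LYP-D3(BJ)/def2-SVP raises the barrier, counted from the separated molecules, by 4.8 kcal/mol. The product side shows a reaction energy in electronic energy between the separate, relaxed molecules of the two sides at M06-2X/def2-TZVP//B3LYP-D3(BJ)/def2-SVP in the gas phase that comes to -33.0 kcal/mol.

What remains is the third functional. Its single point has a barrier of 1.4 kcal/mol in electronic energy above the separated molecules at PBE0-D3(BJ)/def2-SVP//B3LYP-D3(BJ)/def2-SVP in the gas phase, along with a reaction energy in electronic energy between the separate, relaxed molecules of the two sides at PBE0-D3(BJ)/def2-SVP//B3LYP-D3(BJ)/def2-SVP in the gas phase that comes to -37.8 kcal/mol. As for the shift, in electronic energy in the gas phase, the change from B3LYP-D3(BJ)/def2-SVP to PBE0-D3(BJ)/def2-SVP//B3LYP-D3(BJ)/def2-SVP lowers the barrier, counted from the separated molecules, by 1.7 kcal/mol.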